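Which bonds have to be made and broken in `COC(=O)C[c:9]1[n:3][n:6](C)[c:8](=O)[o:7]1>>COC(=O)C[C:9]#[N+:3][N-:6]C.O=[C:8]=[O:7]`?

As drawn, from left to right, this step is a loss of carbon dioxide from a 1,3,4-oxadiazol-2(3H)-one to a nitrile imine.

Two bonds break: C9-O7 and N6-C8. No bond forms between atoms that stand apart on the left-hand side. The other changes lie in bonds that are already there.

What does the reactant look like around those bonds? The molecule `COC(=O)C[c:9]1[n:3][n:6](C)[c:8](=O)[o:7]1` holds a five-membered ring. Going round it, O7 is joined to C8, C8 to N6, N6 to N3, N3 to C9, and C9 back to O7. C8 carries a carbonyl oxygen outside the ring. N6 carries a methyl group. C9 carries a methylene group, and that methylene leads on to a methyl ester. N3 and O7 carry nothing beyond their two ring neighbours.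

What do the two broken bonds do to the ring? They cut it into two parts. One part holds O7, C8 and the carbonyl oxygen. The other holds C9, N3 and N6 with their substituents. The ester group and the methyl group on N6 stand outside the list of changing bonds.

What is new in each product? The first part leaves as `O=[C:8]=[O:7]`, where C8-O7 rises to a double bond and C8 now bears two double bonds to oxygen. The second part is the open chain `C[N-:6][N+:3]#[C:9]CC(=O)OC`. There C9-N3 is a triple bond, N3 bears a positive formal charge, and N6 bears a negative one.

Counted from the reactant at its lowest located minimum: electronic energies, gas phase, geometries from B3LYP-D3(BJ)/def2-SVP throughout. The barrier of this step: 61.4 kcal/mol at M06-2X/def2-TZVP; 62.1 kcal/mol at ωB97M-V/def2-TZVP; the move, +0.7 kcal/mol. The 82 steps of its class computed alike show +0.8 kcal/mol in the median for that change, eight of ten between +0.5 kcal/mol and +1.4 kcal/mol: this step lies inside that span. The barrier at M06-2X/def2-TZVP with the class's median added came within 0.6 kcal/mol of the barrier at ωB97M-V/def2-TZVP in eight of ten or more of these steps: allow for as much on a next step of the class. For this step too the sum came within the allowance: 62.2 kcal/mol, 0.1 kcal/mol from its barrier at ωB97M-V/def2-TZVP; taken as it is, the barrier at M06-2X/def2-TZVP misses that at ωB97M-V/def2-TZVP by 0.7 kcal/mol; this step is itself among the 82 steps counted.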